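As drawn, the case reads `FC(F)(F)[C:6]#[N+:3][O-:1].O=C1C=CC(=O)[CH:7]=[C:5]1F>>O=C1C=CC(=O)[C@H:7]2[O:1][N:3]=[C:6](C(F)(F)F)[C@@:5]12F`. On one side is `[O-:1][N+:3]#[C:6]C(F)(F)F`: a trifluoromethyl group stands on C6, C6 is triple-bonded to N3, and N3 is bonded to O1. The drawing puts a formal positive charge on N3 and a formal negative charge on O1, and the chain of these three atoms has C6 and O1 as its two ends. On the other side is `O=C1C=CC(=O)[C:5](F)=[CH:7]1`, a six-membered ring with two carbonyl groups and two carbon-carbon double bonds. One of these double bonds joins C5 and C7. Fluorine stands on C5 and hydrogen on C7, and each of these two carbons has a carbonyl carbon as its ring neighbour. The other double bond joins two unlabelled carbons that carry hydrogen, and it stands unchanged in the product.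

The product shows where the ends of the chain go: C6 is bonded to C5, and O1 is bonded to C7. The fluorine-bearing ring carbon thus meets the carbon that carries the trifluoromethyl group, and the hydrogen-bearing ring carbon meets the oxygen. The new ring in `O=C1C=CC(=O)[C@:5]2(F)[C:6](C(F)(F)F)=[N:3][O:1][C@H:7]12` has five members, O1, N3, C6, C5 and C7, and it shares the C5-C7 bond with the six-membered ring. The neighbours of C5 in the product are fluorine, C6, C7 and a carbonyl carbon. C7 keeps its hydrogen and has O1, C5 and the other carbonyl carbon as neighbours. Both are drawn as stereocentres. The formal charges on N3 and O1 are gone from the drawing, while O1-N3 is drawn as a single bond on both sides of the arrow. At the saddle point of this step the reacting atoms form a ring of five atoms. The structures leave open the height of the barrier to that saddle point.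

No structure was relaxed in a solvent: each number there rests on single points at the gas-phase geometries and is set against the gas phase; energies are electronic, at B3LYP-D3(BJ)/def2-SVP, the barrier counted from the complex of the two partners; 0.5 kcal/mol or less counts as about the same. For this step the calculation arrives at a barrier of 16.5 kcal/mol in the gas phase. For acetonitrile, the conductor-like model raises the barrier by 0.3 kcal/mol; SMD raises it by 0.5 kcal/mol: both count as about the same as in the gas phase. For toluene, the conductor-like model raises the barrier by 0.2 kcal/mol; SMD raises it by 0.7 kcal/mol: the first counts as about the same as in the gas phase. Between the two solvents in the conductor-like model the barrier differs by 0.1 kcal/mol, which counts as about the same. Charges are IAO charges. The labelled atoms are O1, N3 and C6 of the chain and the ring carbons C5 and C7; at them C6-C5 and O1-C7 form, C6-N3 drops to a double bond and C5-C7 drops to a single bond. The labelled atoms bear 0.28 e less charge, whatever its sign, at the transition state than at the reactant end of the path. Take 100 steps computed alike whose labelled atoms bear over 0.10 e less charge, signs aside, at the transition state: acetonitrile in the conductor-like model lowers the barrier in 31 of them, leaves it about the same in 37 and raises it in 32; this step is among the 37 with about the same barrier; in SMD acetonitrile leaves this step's barrier about the same.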